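Question: how high is the barrier of the hydrogen shift drawn below, and what does a change of level do to that number?

In `C/[C:9](=[CH:7]/[CH-:8][N+:5](c1ccc(Br)cc1)=[CH2:2])[CH3:6]>>C[C:9](/[CH:7]=[CH:8]\[N:5](c1ccc(Br)cc1)[CH3:2])=[CH2:6]`, H6-C2 forms and H6-C6 breaks. In the reactant, C2 is a methylene end bonded to N5, and N5 also carries the bromophenyl ring and the formal positive charge. C8, bonded to N5, carries the formal negative charge. C7 joins C8 to C9, and C9 bears two methyl groups, one of them C6. H6 leaves C6 and arrives on C2, which becomes the methyl group on N5. C6 becomes a methylene end: C6-C9 rises to a double bond, while C9-C7 drops to a single bond. C7-C8 rises to a double bond, and N5-C2 drops to a single bond. The step drawn here, read from left to right, is a [1,6] shift of hydrogen from a methyl group, cis to the dipole on the far carbon of the vinyl group, to the methylene end of a vinyl azomethine ylide, giving an N-methyl-1-aminodiene.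

The saddle point and the minima on both sides were optimised at B3LYP-D3(BJ)/def2-SVP, and every other level is a single point on those structures. What does each of the other levels do to the barrier, and how high is it at each one? Unless something else is named, barriers are counted from the reactant at its lowest located minimum and given in electronic energy, in the gas phase, at B3LYP-D3(BJ)/def2-SVP.

Take the dispersion term to start with. At B3LYP-D3(BJ)/def2-SVP, in electronic energy, the D3(BJ) dispersion term lowers the barrier, counted from the reactant at its lowest located minimum, by 1.4 kcal/mol. Turning to the basis set, going from B3LYP-D3(BJ)/def2-SVP to B3LYP-D3(BJ)/6-31G(d)//B3LYP-D3(BJ)/def2-SVP, in electronic energy in the gas phase, moves the barrier, counted from the reactant at its lowest located minimum, by 0.1 kcal/mol: the two values count as about the same. Turning to another functional and basis set, going from B3LYP-D3(BJ)/def2-SVP to PBE0-D3(BJ)/def2-TZVP//B3LYP-D3(BJ)/def2-SVP, in electronic energy in the gas phase, moves the barrier, counted from the reactant at its lowest located minimum, by 0.2 kcal/mol: the two values count as about the same.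

How high, then, is the saddle point? Keeping the structures of the saddle point and of the minima on both sides as B3LYP-D3(BJ)/def2-SVP gave them, the barrier in electronic energy above the reactant at its lowest located minimum in the gas phase is 4.1 kcal/mol at B3LYP-D3(BJ)/def2-SVP, 5.5 kcal/mol at B3LYP/def2-SVP, 4.2 kcal/mol at B3LYP-D3(BJ)/6-31G(d) and 4.3 kcal/mol at PBE0-D3(BJ)/def2-TZVP.

What energy separates the product from the reactant? The step carries a reaction energy of -24.9 kcal/mol in electronic energy between the reactant and the product, each at its lowest located minimum at B3LYP-D3(BJ)/def2-SVP in the gas phase. The first single point assigns it a reaction energy of -23.8 kcal/mol in electronic energy between the reactant and the product, each at its lowest located minimum at B3LYP/def2-SVP//B3LYP-D3(BJ)/def2-SVP in the gas phase. The second assigns it a reaction energy of -25.9 kcal/mol in electronic energy between the reactant and the product, each at its lowest located minimum at B3LYP-D3(BJ)/6-31G(d)//B3LYP-D3(BJ)/def2-SVP in the gas phase, and the third a reaction energy of -24.7 kcal/mol in electronic energy between the reactant and the product, each at its lowest located minimum at PBE0-D3(BJ)/def2-TZVP//B3LYP-D3(BJ)/def2-SVP in the gas phase.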